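`CCOC(=O)/[CH:4]=[CH:6]/[CH2:1][O:3][C:5](C)=[CH2:7]`

Six atoms carry all the change at the saddle point: C1, O3, C5, C7, C4 and C6 close up into a ring of six atoms, in a chair shape. The starting material is `CCOC(=O)/[CH:4]=[CH:6]/[CH2:1][O:3][C:5](C)=[CH2:7]`, an ether in which O3 links the methylene C1 to the vinyl carbon C5. C5 bears a methyl group and the terminal methylene C7. On the other side of C1 stand C6 and C4, joined by a double bond, and C4 carries the ethyl ester group.

Reading round the ring, one bond forms and one breaks. C7-C4 is the new bond, and O3-C1 is lost. The other four bonds trade places. C5-O3 rises to a double bond, which gives the ketone, and C1-C6 rises to a double bond, which gives the terminal vinyl group. C7-C5 drops to a single bond, and C6-C4 drops to a single bond. The result is `CCOC(=O)[C@H:4]([CH2:7][C:5](C)=[O:3])[CH:6]=[CH2:1]`, with C4 now a stereocentre that holds the ester group, the vinyl group and the chain to the ketone.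

What does the climb to this chair cost? And what does the same climb cost when other levels are applied to the same set of optimised structures? One convention has to be laid down: energies are given in electronic energy at B3LYP-D3(BJ)/def2-SVP in the gas phase, unless something else is named, and a barrier is counted from the reactant at its lowest located minimum.

For the climb itself, with the saddle point and the minima on both sides kept as optimised at B3LYP-D3(BJ)/def2-SVP, the barrier in electronic energy above the reactant at its lowest located minimum in the gas phase comes to 28.0 kcal/mol at B3LYP-D3(BJ)/def2-SVP, 34.7 kcal/mol at M06-2X/def2-TZVP and 32.8 kcal/mol at ωB97X-D/6-311+G(d,p).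

The reaction energies make a separate set. The geometry's own level returns a -16.5 kcal/mol reaction energy in electronic energy between the separate, relaxed molecules of the two sides at B3LYP-D3(BJ)/def2-SVP in the gas phase. A single-point evaluation yields a -15.4 kcal/mol reaction energy in electronic energy between the separate, relaxed molecules of the two sides at M06-2X/def2-TZVP//B3LYP-D3(BJ)/def2-SVP in the gas phase. The remaining level comes out with a -19.4 kcal/mol reaction energy in electronic energy between the separate, relaxed molecules of the two sides at ωB97X-D/6-311+G(d,p)//B3LYP-D3(BJ)/def2-SVP in the gas phase.

Now the shifts against the geometry's own level, in the same order. To begin, in electronic energy in the gas phase, the change from B3LYP-D3(BJ)/def2-SVP to M06-2X/def2-TZVP//B3LYP-D3(BJ)/def2-SVP raises the barrier, counted from the reactant at its lowest located minimum, by 6.7 kcal/mol. Then, in electronic energy in the gas phase, the change from B3LYP-D3(BJ)/def2-SVP to ωB97X-D/6-311+G(d,p)//B3LYP-D3(BJ)/def2-SVP raises the barrier, counted from the reactant at its lowest located minimum, by 4.8 kcal/mol.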